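A: Start with what is drawn. The reactant is `CN[C@H:1]([C:9]#[N:4])[CH2:8][OH:7]`. C1 carries a methylamino group, the cyano group made of C9 and N4, and the hydroxymethyl arm made of C8, O7 and H7.

B: And the products?

A: `CN[CH:1]=[C:9]=[NH:4]` and `[O:7]=[CH2:8]`. The former H7 stands on N4 in the one product, and C8 and O7 leave as the other.

B: Then list the bonds.

A: N4-H7 forms. O7-H7 breaks. C1-C8 breaks. C8-O7 rises to a double bond, and so does C1-C9. C9-N4 goes from a triple bond as drawn to a double bond as drawn.

B: Count the atoms involved: C1, C9, N4, H7, O7, C8. That closes a loop.

A: Yes, the reacting atoms form a ring of six atoms at the transition state.

B: My questions, then. Where on the path does the transition state lie? Is there one stage or are there several? How do the two bonds to H7 compare at the top? And how high is the climb?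

A: Two conventions come in ahead of any number. On bonding, the bond orders are of Wiberg's kind, in the IAO basis and the charges are IAO charges. On energies, unless something else is named, an energy here is an electronic energy at B3LYP-D3(BJ)/def2-SVP in the gas phase, and a barrier is counted from the minimum at the reactant end of the path.

B: Begin at the reactant end. Where does H7 stand between O7 and N4 there, and what does C1-C8 look like?

A: The calculation gives this answer for the molecule: 1% into the stretch of the path in which the bonds change, the electronic energy at B3LYP-D3(BJ)/def2-SVP in the gas phase stands at 11.4 kcal/mol above the minimum at the reactant end of the path; N4-H7 is 2.02 Å long (bond order 0.04), O7-H7 is 0.96 Å long (0.82), C1-C8 is 1.61 Å long (0.90).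

B: Next I want the top. Watch the same three bonds, with H7 between its two partners.

A: According to the calculation, the transition state comes at 66% of the stretch of the path in which the bonds change. At that place, 66% into the stretch of the path in which the bonds change, the electronic energy at B3LYP-D3(BJ)/def2-SVP in the gas phase stands at 43.8 kcal/mol above the minimum at the reactant end of the path; N4-H7 is 1.19 Å long (bond order 0.53), O7-H7 is 1.33 Å long (0.33), C1-C8 is 2.22 Å long (0.35).

B: What does the calculation say of the position of that point?

A: Judged by how far the bond changes have come, the transition state is late.

B: And H7 itself: which of its two bonds has come further there?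

A: The calculation finds that at the transition state, O7-H7 and N4-H7 are about equally far along.

B: Where along the stretch does each of the three bonds reach its midpoint?

A: By the calculation, C1-C8 is half changed at 60% of the stretch of the path in which the bonds change, O7-H7 is half changed at 63% of that stretch, and N4-H7 is half changed at 63% of that stretch.

B: Is there any intermediate stop on the way?

A: The calculation finds that the path has a single stage.

B: Now the height of the climb.

A: The path's own top corresponds to a barrier of 43.8 kcal/mol in electronic energy above the minimum at the reactant end of the path at B3LYP-D3(BJ)/def2-SVP in the gas phase. A single-point energy on the same geometries gives a barrier of 53.7 kcal/mol in electronic energy above the minimum at the reactant end of the path at ωB97M-V/def2-TZVP//B3LYP-D3(BJ)/def2-SVP in the gas phase.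

B: Finish at the product end. How does H7 stand to N4 and O7 there, and what separates C1 from C8?

A: There the calculation shows the two fragments as follows: 99% into the stretch of the path in which the bonds change, the electronic energy at B3LYP-D3(BJ)/def2-SVP in the gas phase stands at 38.2 kcal/mol above the minimum at the reactant end of the path; N4-H7 is 1.05 Å long (bond order 0.79), O7-H7 is 1.82 Å long (0.08), C1-C8 is 2.57 Å long (0.10).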